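`C[N@+:1](c1ccco1)([CH2:5][C:3]#[CH:6])[O-:7]`

We have two structures on the board, and one group separates them: the substituent on N1, 2-furyl in one and benzyl in the other. Here is the 2-furyl member, `C[N@+:1](c1ccco1)([CH2:5][C:3]#[CH:6])[O-:7]>>C[N:1](c1ccco1)[O:7][CH:6]=[C:3]=[CH2:5]`, and here is the benzyl member, `C[N@+:1](Cc1ccccc1)([CH2:5][C:3]#[CH:6])[O-:7]>>C[N:1](Cc1ccccc1)[O:7][CH:6]=[C:3]=[CH2:5]`. Let us read the drawing. N1 carries a methyl group, the negatively charged O7, the chain C5, C3, C6 with its alkyne, and the group we varied. In the step, C6-O7 forms and C5-N1 breaks, and the chain ends up as an allene on O7. The varied group is bonded directly to N1, one of the two atoms of the breaking bond.

What does this swap do to the barrier? Which of the two bonds responds at the transition state, and what happens to the charges on the reacting atoms?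

We need a convention for the energies: unless something else is named, an energy here is an electronic energy at ωB97M-V/def2-TZVP on geometries from B3LYP-D3(BJ)/def2-SVP in the gas phase, and a barrier is counted from the reactant at its lowest located minimum. With that agreed, the calculation tells us that going from the 2-furyl member to the benzyl member raises the barrier in electronic energy above the reactant at its lowest located minimum at ωB97M-V/def2-TZVP//B3LYP-D3(BJ)/def2-SVP in the gas phase by 4.9 kcal/mol, from 21.1 kcal/mol to 26.0 kcal/mol. The geometry calculation carries its own pair of barriers: the barrier in electronic energy above the reactant at its lowest located minimum at B3LYP-D3(BJ)/def2-SVP in the gas phase for the benzyl member, 17.2 kcal/mol, is higher than that for the 2-furyl member, 10.8 kcal/mol.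

Now we look inside each transition state, and we fix our language for that: the bond orders are of Wiberg's kind, in the IAO basis and the charges are IAO charges, at B3LYP-D3(BJ)/def2-SVP. Where on the path do the two saddle points stand? The transition state is early in both members.

We start at the bond that touches the varied group's nitrogen, C5-N1, and at the oxygen on that same nitrogen. In the computed structures, the two members are about the same in the share of its change in bond order that C5-N1 has made and the charge on O7, all at the transition state. Then we take the other bond, C6-O7, at the alkyne end of the chain. How far has it come? The share of its change in bond order that C6-O7 has made at the transition state of the 2-furyl member, 13%, is smaller than that at the transition state of the benzyl member, 23%. Inside each member, which of the two bonds has moved further? C5-N1 is further along than C6-O7 at the transition state of the 2-furyl member, and at the transition state of the benzyl member, C6-O7 is less advanced than C5-N1.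

We turn to the charges on three reacting atoms, taking N1, then C5, then C6. The charge on N1 at the transition state of the 2-furyl member, 0.23 e, is more positive than that at the transition state of the benzyl member, 0.20 e. On the carbon at the other side of the breaking bond, the charge on C5 at the transition state of the benzyl member, -0.25 e, is more positive than that at the transition state of the 2-furyl member, -0.28 e. At the alkyne end, the charge on C6 at the transition state of the 2-furyl member, -0.16 e, is more negative than that at the transition state of the benzyl member, -0.13 e.

Where does the step end? The reaction energy in electronic energy between the reactant and the product, each at its lowest located minimum at ωB97M-V/def2-TZVP//B3LYP-D3(BJ)/def2-SVP in the gas phase for the benzyl member, -11.7 kcal/mol, is higher than that for the 2-furyl member, -20.2 kcal/mol.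

Does the progress of C6-O7 at the transition state go along with the barrier in this pair?

In this pair the lower barrier in electronic energy above the reactant at its lowest located minimum at ωB97M-V/def2-TZVP//B3LYP-D3(BJ)/def2-SVP in the gas phase goes with the smaller share of its change in bond order that C6-O7 has made at the transition state.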